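Start with what sits around the reacting atoms in `COC(=O)C[N+:8](=[CH2:4])[O-:9].C/[CH:3]=[CH:2]/C=O>>COC(=O)C[N:8]1[CH2:4][C@H:2](C=O)[C@@H:3](C)[O:9]1`. The step drawn here, read from left to right, is a 1,3-dipolar cycloaddition of a nitrone to an alkene.

What do you see on the left? The nitrone offers a unit of three atoms: C4, N8 and O9. C4 is a methylene end, carrying two hydrogens. N8 carries the formal positive charge and is double-bonded to C4 and single-bonded to O9, and O9 carries the formal negative charge. N8 also bears a third substituent, a methylene group joined to a methyl ester.

And the alkene? Its double bond runs between C2 and C3, drawn trans. C2 carries one hydrogen and a formyl group, which places the aldehyde carbonyl directly beside the reacting double bond. C3 carries one hydrogen and a methyl group.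

Which atoms meet? Read the labels across the arrow: C4 pairs with C2, and O9 pairs with C3. The new bonds are C4-C2 and O9-C3, two bonds formed in the same step. C4-N8 drops to a single bond, and C2-C3 drops to a single bond. The ester group, the formyl group and the methyl group stay as drawn.

What stands on the right? A neutral five-membered ring containing one nitrogen and one oxygen, with the formal charges gone. C2 now bears the formyl group and C3 the methyl group, and both are stereocentres with a defined configuration as drawn.

The geometries come from B3LYP-D3(BJ)/def2-SVP; the barriers, electronic energies in the gas phase, count from the separated molecules. The transition state computed for this step is the exo one. This step's barrier is 14.2 kcal/mol at B3LYP/def2-SVP and 3.6 kcal/mol at B3LYP-D3(BJ)/def2-SVP: it moves by -10.6 kcal/mol. That move has a median of -8.6 kcal/mol in its class (299 steps computed alike) and runs from -10.1 kcal/mol to -7.3 kcal/mol in eight of ten: this step lies under the lower end of that span. The barrier at B3LYP/def2-SVP with the class's median added came within 1.5 kcal/mol of the barrier at B3LYP-D3(BJ)/def2-SVP in eight of ten or more of these steps: allow for as much on a next step of the class. Tried on this step: 5.6 kcal/mol expected, 3.6 kcal/mol found at B3LYP-D3(BJ)/def2-SVP: off by 2.0 kcal/mol, outside the allowance.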